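Look at the drawing with me: `C[S@@:3](=[O:7])[CH2:1][CH2:2]c1ccoc1>>C[S:3][OH:7].c1cc([CH:2]=[CH2:1])co1`. What sits around the reacting atoms? C1 is bonded to the sulfur S3, and S3 carries O7 and a methyl group. C2 stands next to C1, and it carries H2 and the 3-furyl ring. Now the other member: `C[S@@:3](=[O:7])[CH2:1][CH2:2]C=O>>C[S:3][OH:7].O=C[CH:2]=[CH2:1]`. Everything around S3 stays as it was, and on C2 a formyl group stands in place of the ring. You see that the change sits directly on a reacting atom. Which bonds have to change? H2-O7 forms, H2-C2 breaks and C1-S3 breaks, while C2-C1 rises to a double bond and S3-O7 drops to a single bond.

What should such a change do? The forecaster reasoned that H2 would leave as a proton toward O7, with C2 turning partly negative. A formyl group on C2 should take up that negative charge in its carbonyl. The forecaster judged that the 3-furyl ring would offer little help to such a carbon. The forecaster expected the formyl member to have the lower barrier and guessed the size of the gap as well.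

Energies are given in electronic energy at ωB97M-V/def2-TZVP//B3LYP-D3(BJ)/def2-SVP in the gas phase, unless something else is named, and a barrier is counted from the reactant at its lowest located minimum. On the order of the two members, the blind forecast that the formyl member would have the lower barrier holds: the barrier in electronic energy above the reactant at its lowest located minimum at ωB97M-V/def2-TZVP//B3LYP-D3(BJ)/def2-SVP in the gas phase for the formyl member, 22.2 kcal/mol, is lower than that for the 3-furyl member, 35.4 kcal/mol. The blind forecast of 4.0 kcal/mol for the gap by which the formyl member would lie below the other, both barriers taken in electronic energy above the reactant at its lowest located minimum at ωB97M-V/def2-TZVP//B3LYP-D3(BJ)/def2-SVP in the gas phase, came out 9.2 kcal/mol too small. What does swapping the group on C2 do to the barrier? The barrier in electronic energy above the reactant at its lowest located minimum at ωB97M-V/def2-TZVP//B3LYP-D3(BJ)/def2-SVP in the gas phase of the 3-furyl member lies 13.2 kcal/mol above that of the formyl member.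

Now open up each transition state and go through it bond by bond. By bond order is meant the Wiberg bond order in the IAO basis, at B3LYP-D3(BJ)/def2-SVP. The transition state is central in both members, and the mean share of their change in bond order that the three forming and breaking bonds have made at the transition state of the formyl member, 46%, and that at the transition state of the 3-furyl member, 50%, are about the same.

The group stands on C2. The bond to ask about next is H2-C2, the one that C2 gives up. H2-C2 at the transition state of the formyl member, 1.46 Å, is longer than that bond at the transition state of the 3-furyl member, 1.35 Å. Where does H2 arrive? H2-O7 at the transition state of the formyl member, 1.19 Å, is shorter than that bond at the transition state of the 3-furyl member, 1.27 Å. And at the sulfur end, what about C1-S3? C1-S3 at the transition state of the 3-furyl member, 2.35 Å, is longer than that bond at the transition state of the formyl member, 2.08 Å.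

How do the bonds compare within one member? At the transition state of the formyl member, H2-C2 and H2-O7 are about equally far along, and H2-C2 is further along than C1-S3 at the transition state of the formyl member. Turn to the other member: at the transition state of the 3-furyl member, H2-C2 and H2-O7 are about equally far along. How evenly do the bonds move in each case? The synchronicity at the transition state of the 3-furyl member, 0.96, is larger than that at the transition state of the formyl member, 0.74. And where does the step end, once the two products have separated? The reaction energy in electronic energy between the separate, relaxed molecules of the two sides at ωB97M-V/def2-TZVP//B3LYP-D3(BJ)/def2-SVP in the gas phase for the formyl member, 17.4 kcal/mol, and that for the 3-furyl member, 17.1 kcal/mol, are about the same.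

Does the H2-C2 distance at the transition state go along with the barrier in this pair?

In this pair the lower barrier in electronic energy above the reactant at its lowest located minimum at ωB97M-V/def2-TZVP//B3LYP-D3(BJ)/def2-SVP in the gas phase goes with the longer H2-C2 distance at the transition state.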